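How much of the new ring bond has to exist at the top of the climb, and how high is that top? Let us put the step on the board: `CC(C)(C)[C:7](=[CH2:2])[CH-:6][N+:5]#[C:3]C>>CC(C)(C)[C:7]1=[CH:6][N:5]=[C:3](C)[CH2:2]1`. The step drawn here, read from left to right, is a 1,5-electrocyclisation of a C-vinyl nitrile ylide.

We read the chain on the left from its methylene end. C2 is double-bonded to C7, and C7 carries the tert-butyl group and is joined to C6. C6 bears a formal negative charge, and N5 bears a formal positive charge and is triple-bonded to C3, which holds a methyl group. On the right we see a five-membered ring. The one new bond is C3-C2, and it forms between the two ends of the chain. No bond breaks outright. C7-C2 drops to a single bond, C6-C7 rises to a double bond, and C3-N5 is drawn triple on the left and double on the right.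

So we have questions. How close are C3 and C2 at the saddle point? How far has each bond moved there? What do the two ends of the new bond do with their charge? A word on terms: by bond order is meant the Wiberg bond order in the IAO basis, by charge the IAO charge, at B3LYP-D3(BJ)/def2-SVP.

The optimised saddle point has C3-C2 at 2.46 Å at the transition state, set beside C3-C2 at 1.51 Å at the product end of the path. For the new bond we have C3-C2 with a bond order of 0.30 at the transition state, and C3-C2 has made 24% of its change in bond order. Along the carbon chain we find C6-C7 with a bond order of 1.31 and C7-C2 with a bond order of 1.56. Around nitrogen we find C3-N5 with a bond order of 1.94 and C6-N5 with a bond order of 1.39. At one end of the new bond the calculation has -0.03 e on C3 at the reactant end of the path and 0.05 e on C3 at the transition state. The other end shows -0.33 e on C2 at the reactant end of the path and -0.35 e on C2 at the transition state. Where does this place the top of the climb? The saddle point is early. The path has a single stage.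

Now for the height. Energies are given in electronic energy at ωB97M-V/def2-TZVP//B3LYP-D3(BJ)/def2-SVP in the gas phase, unless something else is named, and a barrier is counted from the reactant at its lowest located minimum. The climb to the saddle point comes out as a barrier of 10.5 kcal/mol in electronic energy above the reactant at its lowest located minimum at ωB97M-V/def2-TZVP//B3LYP-D3(BJ)/def2-SVP in the gas phase. And where does the step end? The calculation arrives at a reaction energy of -52.4 kcal/mol in electronic energy between the separate, relaxed molecules of the two sides at ωB97M-V/def2-TZVP//B3LYP-D3(BJ)/def2-SVP in the gas phase.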